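Which bonds have to be made and which have to change in the step `C[CH:5]=[N+:7]=[N-:9].C[C:6](C)=[N:8]C(F)(F)F>>C[C@H:5]1[N:7]=[N:9][N:8](C(F)(F)F)[C:6]1(C)C`, and what barrier does the calculation give for it?

As drawn, from left to right, this step is a 1,3-dipolar cycloaddition of a diazo compound to an imine.

Two bonds have to be made, C5-C6 and N9-N8, and no bond marked in this step breaks. C5-N7 drops to a single bond, and C6-N8 drops to a single bond. N7-N9 is drawn as a double bond on both sides of the arrow.

The diazo compound `C[CH:5]=[N+:7]=[N-:9]` is diazoethane, and it brings a chain of three reacting atoms: C5, N7 and N9. C5 is a carbon that bears one methyl group and one hydrogen, and it is doubly bonded to N7. N7 carries the formal positive charge and is doubly bonded to the terminal atom N9, which carries the formal negative charge.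

The imine `C[C:6](C)=[N:8]C(F)(F)F` brings the other two reacting atoms, C6 and N8, joined by a double bond. C6 bears two methyl groups and no hydrogen, and N8 bears a trifluoromethyl group. The carbon end of the diazo compound, C5, joins the imine carbon C6, and the terminal nitrogen N9 joins the imine nitrogen N8.

The product `C[C@H:5]1[N:7]=[N:9][N:8](C(F)(F)F)[C:6]1(C)C` holds a new ring of five atoms, with three nitrogen atoms in a row in the order N7, N9, N8, and it carries no formal charge. C5 is now a stereocentre, drawn in one configuration, and C6 is a quaternary carbon.

Both barriers are electronic energies in the gas phase, counted from the separated molecules, on geometries from B3LYP-D3(BJ)/def2-SVP. The barrier of this step: 13.6 kcal/mol at M06-2X/def2-TZVP; 12.3 kcal/mol at ωB97M-V/def2-TZVP; the move, -1.3 kcal/mol. Among the 54 steps of its class computed alike the median move is -1.8 kcal/mol; between -2.4 kcal/mol and -0.9 kcal/mol lie eight of ten: this step lies inside that span. A next step of this class computed alike: its barrier at M06-2X/def2-TZVP plus the class's median, give or take 0.9 kcal/mol, is what to expect at ωB97M-V/def2-TZVP: it held in eight of ten or more of these steps. On this step itself 13.6 kcal/mol with the median added gives 11.8 kcal/mol, 0.5 kcal/mol from the 12.3 kcal/mol at ωB97M-V/def2-TZVP: within that allowance; with nothing added the two barriers lie 1.3 kcal/mol apart; this step is one of the 54 steps counted.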